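Two ester-type groups sit on one carbon chain in the reactant `CSC(=S)O[C@H](C)[CH2:2][CH2:5][O:6][C:1](C)=[O:7]`: an acetate on the methylene carbon C5, bonded through O6, and a methyl dithiocarbonate on the stereogenic carbon that is attached to C2. The step is drawn as `CSC(=S)O[C@H](C)[CH2:2][CH2:5][O:6][C:1](C)=[O:7]>>CSC(=S)O[C@H](C)[CH:2]=[CH2:5].C[C:1](=[O:6])[OH:7]`. As drawn, from left to right, this step is an ester pyrolysis (syn elimination of an acid from a carboxylic or carbonic ester). On the product side stand `[CH2:5]=[CH:2][C@@H](C)OC(=S)SC`, a terminal alkene that carries the methyl dithiocarbonate group, and acetic acid, `C[C:1](=[O:6])[OH:7]`. The carbon C2 is a second methylene group in the reactant, directly bonded to C5, and H2 is one of its two hydrogens. C1 is the acetyl carbon of the acetate, and O7 is its carbonyl oxygen. One bond is new on the product side: H2-O7, the hydroxyl bond of the acid. Two bonds are gone: H2-C2, from the chain, and C5-O6, the link between the chain and the acetate. C2-C5 rises to a double bond, which is the alkene of the product. O6-C1 rises to a double bond and C1-O7 drops to a single bond, so the oxygen that held the chain in the ester is the carbonyl oxygen of the acid, and the former carbonyl oxygen O7 holds the hydrogen. In the alkene, C5 is a methylene end, and C2 bears the branch with the methyl dithiocarbonate group. The atoms C2, C5, O6, C1, O7 and H2 form a ring of six atoms at the transition state. For both reaction energies the reactant side's energy is taken off the product side's: a difference between the separate, relaxed molecules of the two sides; in this class one molecule becomes two; geometries, harmonic frequencies and energies are all computed at B3LYP-D3(BJ)/def2-SVP in the gas phase. In electronic energy the reaction energy is 23.9 kcal/mol, with zero-point energy 20.5 kcal/mol: this step's correction comes to -3.4 kcal/mol. Zero-point energy is what vibrations hold even at absolute zero; two molecules made from one have fewer vibrations together than the one had. Across all classes, over 8,144 computed steps in which one molecule becomes two (none larger than 24 non-hydrogen atoms), the median of the corrections is -3.8 kcal/mol and four in five fall between -5.0 kcal/mol and -2.4 kcal/mol; without a class to go by, the estimate is the electronic reaction energy less 3.8 kcal/mol, give or take 1.4 kcal/mol. Counting this class alone, 226 steps give a median correction of -3.0 kcal/mol, four in five between -3.5 kcal/mol and -2.4 kcal/mol; this step lies inside that range. For a further step of the class: take 3.0 kcal/mol off its electronic reaction energy to obtain the one with zero-point energy; margin 0.6 kcal/mol (how far that range reaches from its median); neither margin says how accurate a reaction energy is at this level: each measures the spread of the correction. Worked on this step, the rule by the count of molecules gives 20.1 kcal/mol; computed: 20.5 kcal/mol; 0.4 kcal/mol apart, inside the count's margin of 1.4 kcal/mol. Worked with the class's median, 23.9 kcal/mol less 3.0 kcal/mol comes to 20.9 kcal/mol, 0.4 kcal/mol from the computed 20.5 kcal/mol, inside the class's margin of 0.6 kcal/mol; here the two rules come equally near.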